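Which bonds change in `CC(=O)Oc1cccc([C:7]#[N+:9][S-:6])c1.N#C[C:1]#[C:2]C#N>>CC(=O)Oc1cccc(-[c:7]2[n:9][s:6][c:2](C#N)[c:1]2C#N)c1`, how high is the barrier of this step in two kinds of calculation, and what does its class say for a next step?

C7 bears a benzene ring, and that ring carries an acetoxy group at the meta position. C7 is triply bonded to N9, which bears a formal positive charge, and N9 is bonded to S6, which bears a formal negative charge and no further group. The partner is dicyanoacetylene: C1 and C2 are joined by a triple bond and each bears one cyano group, so the two alkyne carbons are equivalent as drawn. None of the reacting atoms bears a hydrogen. As drawn, from left to right, this step is a 1,3-dipolar cycloaddition of a nitrile sulfide to an alkyne.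

Two bonds form in this step, C7-C1 and S6-C2. They join the carbon end and the sulfur end of the nitrile sulfide to the two alkyne carbons. The triple bond C7-N9 as drawn becomes a ring bond of the product, and so does the triple bond C1-C2. The acetoxy group and the two cyano groups take no part: none of their bonds stands among those that change. The product `CC(=O)Oc1cccc(-[c:7]2[n:9][s:6][c:2](C#N)[c:1]2C#N)c1` holds one new five-membered ring, an isothiazole. In this ring S6 stands between N9 and C2, C7 bears the benzene ring, and C1 and C2 each keep their cyano group. The formal charges on N9 and S6 are gone in the product as drawn.

Barriers from the complex of the two partners, in electronic energy, in the gas phase, on geometries optimised at B3LYP-D3(BJ)/def2-SVP. The two molecules first bind to a complex that lies 8.2 kcal/mol below them at B3LYP-D3(BJ)/def2-SVP; from the separated molecules the saddle point stands at 1.0 kcal/mol: the barriers here count from the complex, where the climb starts. One caution: in a basis of this size each partner borrows the other's basis functions once the two are close, which lowers the complex and the transition state by a few kcal/mol against the separated molecules (basis-set superposition). From B3LYP-D3(BJ)/def2-SVP to ωB97M-V/def2-TZVP this step's barrier goes from 9.2 kcal/mol to 8.5 kcal/mol: by -0.7 kcal/mol. For that change the class's median is +2.1 kcal/mol over 363 steps computed alike; eight of ten lie between +0.8 kcal/mol and +3.1 kcal/mol; this step lies under the lower end of that span. What to allow for on a next step of this class computed alike: 1.3 kcal/mol around the barrier at B3LYP-D3(BJ)/def2-SVP with the class's median added, as in eight of ten or more of these steps. For this step the sum is 11.3 kcal/mol and the barrier at ωB97M-V/def2-TZVP 8.5 kcal/mol: 2.8 kcal/mol apart, outside the allowance; taken as it is, the barrier at B3LYP-D3(BJ)/def2-SVP misses that at ωB97M-V/def2-TZVP by 0.7 kcal/mol; this step is one of the 363 steps counted.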